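Question: what does the step `CC(=O)[C:1](=[O:6])[C@@H:7](C)[Si:2](C)(C)C>>CC(=O)/[C:1]([O:6][Si:2](C)(C)C)=[CH:7]/C` do to its labelled atoms, and how high is its barrier? As drawn, C7 bears a trimethylsilyl group through Si2, a methyl group and one hydrogen, and it is a stereocentre; its neighbour C1 is a ketone carbon with O6 as its carbonyl oxygen. As drawn, from left to right, this step is a 1,3-shift of a silyl group from carbon to oxygen. The reactant holds two adjacent ketone carbonyl groups: C1 with O6, and the carbon of the acetyl group bonded to C1. The four reacting atoms are linked in a chain: Si2 is bonded to C7, C7 to C1 and C1 to O6, while Si2 and O6 share no bond in the reactant. Four bonds change among them. Si2-C7 breaks. Si2-O6 forms. C7-C1 rises to a double bond. C1-O6 drops to a single bond. The three methyl groups stay on Si2, and the acetyl group stays on C1; the carbonyl group of that acetyl group takes no part in the bond changes. The product `C/[CH:7]=[C:1](\[O:6][Si:2](C)(C)C)C(C)=O` is a silyl enol ether: O6 now links C1 to the trimethylsilyl group, C1 bears O6, the acetyl group and the new double bond to C7, and C7, with its methyl group and hydrogen, is a stereocentre no longer. As drawn, the methyl group on C7 and O6 stand on the same side of that double bond. On geometries from B3LYP-D3(BJ)/def2-SVP throughout: electronic energies in the gas phase, with barriers from the reactant at its lowest located minimum. This step's barrier is 43.6 kcal/mol at B3LYP/def2-SVP and 44.2 kcal/mol at B3LYP-D3(BJ)/def2-SVP: it moves by +0.6 kcal/mol. The class's own record, 83 steps computed alike: a median move of +1.0 kcal/mol, eight of ten from +0.1 kcal/mol to +1.7 kcal/mol: this step lies inside that span. The barrier at B3LYP/def2-SVP with the class's median added came within 0.9 kcal/mol of the barrier at B3LYP-D3(BJ)/def2-SVP in eight of ten or more of these steps: allow for as much on a next step of the class. On this step itself 43.6 kcal/mol with the median added gives 44.6 kcal/mol, 0.4 kcal/mol from the 44.2 kcal/mol at B3LYP-D3(BJ)/def2-SVP: within that allowance; taken as it is, the barrier at B3LYP/def2-SVP misses that at B3LYP-D3(BJ)/def2-SVP by 0.6 kcal/mol; this step is one of the 83 steps counted.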